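In `C[C-:8](O)/[NH+:6]=[CH:5]\N.[CH4:1]>>C[CH:8](O)[NH:6][CH:5](N)[CH3:1]` the bonds to be made are C8-H1 and C5-C1, and the bond to be broken is C1-H1. The class of this step gathers steps that start from two molecules, drawn from a public data set and recomputed at one level, in each of which, as here, a carbon-carbon bond forms, a carbon-hydrogen bond forms, a carbon-hydrogen bond breaks and a carbon-nitrogen double bond becomes a single bond. Of a structure only the changing bonds, and which of them have an atom in common, decide on membership; 9 non-hydrogen atoms is the largest member's size. One reactant, `C[C-:8](O)/[NH+:6]=[CH:5]\N`, carries two formal charges of opposite sign and is neutral overall. Its reacting atoms lie in the sequence C8, N6, C5. C8 holds the formal negative charge and bears a methyl group, a hydroxyl group and N6, with no hydrogen on it. N6 holds the formal positive charge, bears one hydrogen and is joined to C5 by a double bond. C5 bears one hydrogen and an amino group. The other reactant, `[CH4:1]`, is methane: C1 with four hydrogens, H1 among them. C8 and C5, the two ends of the sequence, are the carbons that receive a new bond, and H1 and C1 are the atoms of methane at the far end of those bonds. C1-H1 breaks. C8-H1 forms at the carbon with the negative charge, C5-C1 forms at the carbon with the amino group, and in the same step C5-N6 drops to a single bond. In the product, `[CH3:1][CH:5](N)[NH:6][CH:8](C)O`, C8 is uncharged and bears the former H1 beside its methyl and hydroxyl groups, C5 bears a new methyl group beside its amino group and hydrogen, and N6 is an uncharged amine nitrogen with one hydrogen. One level throughout, B3LYP-D3(BJ)/def2-SVP, geometries and harmonic frequencies included; 298.15 K, ideal gases at 1 atm each; in this class two molecules meet at the saddle point; each barrier is taken from the separated molecules. A free energy of activation holds more than the electronic barrier: the changes in zero-point energy and thermal enthalpy, and the entropy change times minus the temperature. This step's barrier: 23.3 kcal/mol in electronic energy, 31.9 kcal/mol in free energy; the correction is +8.6 kcal/mol. By itself the entropy term is +10.1 kcal/mol: two molecules that moved freely are one unit at the saddle point, and that motion is now vibration. Counted over 47 of the class's steps, the correction has a median of +9.7 kcal/mol; the middle four fifths reach from +8.0 kcal/mol to +11.7 kcal/mol; the step told here lies inside that range. To estimate a further step of this class, add 9.7 kcal/mol to its electronic barrier and expect to be within 2.0 kcal/mol, as for at least four in five counted steps. Applied here the rule yields 33.0 kcal/mol, the calculation 31.9 kcal/mol; that leaves 1.1 kcal/mol, which is inside the margin.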